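A forecaster of this step could see no number of the calculation. The structures as drawn were in view: `O=c1[nH]c2ccc([N+](=O)[O-])cc2c(-c2ccccc2)c1[S@@:4]([CH2:3][CH:9]=[CH2:7])=[O:8]>>[nH]1c(=O)c([S:4][O:8][CH2:7][CH:9]=[CH2:3])c(c2c1ccc([N+](=O)[O-])c2)-c1ccccc1`. The drawing shows a [2,3]-sigmatropic shift of an allyl sulfoxide. In the reactant, S4 bears O8, the allyl group through C3, and a ring carbon. That ring carbon stands between the ring carbonyl and the carbon that carries the phenyl group, and a nitro group sits on the fused benzene ring. C3-S4 breaks and C7-O8 forms. S4-O8 turns into a single bond, C7-C9 becomes single, and C9-C3 becomes a double bond. In the product, O8 links S4 to C7.

The forecaster reasoned that the carbon-sulfur bond of an allyl sulfoxide was weak. It reasoned that the allylic system would stabilise the transition state. The forecaster concluded that both factors would keep the barrier down. It expected the electron-poor quinolinone ring to lower the barrier slightly. The forecaster argued that a strong sulfur-oxygen bond would give way to a weak one. It judged that the product would be less stable and that the transition state would be late. The forecaster reasoned that sulfur bonds were long. It expected a strong stretch of C3-S4 for that reason and for the late transition state. It expected the forming C7-O8 bond to stand short of a van der Waals contact but far from its final length. The forecaster pictured a loose transition state with substantial allyl character.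

OrbMol v2 (a neural network potential) gave the energies and geometries. Barriers start from the starting minimum, as gas-phase electronic energy, unless said otherwise. The calculation shows a barrier of 22.7 kcal/mol. The blind guess of 20.0 kcal/mol for the barrier came out 2.7 kcal/mol too low. The step has a -0.9 kcal/mol reaction energy between the path's two minima. The path began from a single starting conformer.

Bonding at the transition state comes next. Bond orders are of Wiberg's kind, by GFN2-xTB. The two bonds drawn as changing have a C7-O8 bond order of 0.35 at the saddle point and a C3-S4 bond order of 0.37. Alongside stand an S4-O8 bond order of 1.61, a C9-C3 bond order of 1.48 and a C7-C9 bond order of 1.45.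

Geometry is the remaining question. The optimised structures show C3-S4 at 1.84 Å in the path's first minimum and C3-S4 measuring 2.37 Å in the transition structure. The forecast of 2.42 Å for C3-S4 turned out 0.05 Å too long. For the carbon-oxygen bond, the optimised structures show C7-O8 at 1.44 Å at the product end and C7-O8 measuring 1.98 Å at the saddle point. The guess of 2.10 Å for C7-O8 proved 0.12 Å too long. The potential aims to copy ωB97M-V with def2-TZVPD. The energy of the saddle point was lowered by three tenths of a kcal/mol, a correction fitted to DFT on similar steps. The gas-phase reaction energy does not settle the direction: in solution an allylic sulfoxide is usually more stable than its sulfenate, though less so with an electron-poor ring on sulfur.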